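Question: how does the five-membered ring close when `[CH2:3]=[N+:7]([O-:2])CC(=O)OC` meets `C[C:6]#[C:5]Br`, how far have the two new bonds come at the transition state, and how high is the barrier?

Answer. To name the molecules, partner A is `[CH2:3]=[N+:7]([O-:2])CC(=O)OC`, which bears O2, C3 and N7, and partner B is `C[C:6]#[C:5]Br`, which bears C5 and C6. The frontier orbitals come before anything else, and the question they address is which partner gives electrons to which. The optimised structures have the HOMO of partner A at -6.1 eV at B3LYP-D3(BJ)/def2-SVP and the LUMO of partner B at 0.3 eV at B3LYP-D3(BJ)/def2-SVP. In the other direction stand the HOMO of partner B at -6.9 eV at B3LYP-D3(BJ)/def2-SVP and the LUMO of partner A at -0.7 eV at B3LYP-D3(BJ)/def2-SVP. Set side by side, the gap from the HOMO of partner A to the LUMO of partner B at B3LYP-D3(BJ)/def2-SVP, 6.4 eV, and the gap from the HOMO of partner B to the LUMO of partner A at B3LYP-D3(BJ)/def2-SVP, 6.2 eV, are about the same. What the electrons do at the saddle point is told by the charge that moves between the two molecules. For the terms used from here on, by bond order is meant the Wiberg bond order in the IAO basis, by charge the IAO charge, at B3LYP-D3(BJ)/def2-SVP. On that count partner A has given up 0.06 e of charge at the transition state.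

Now the bonds, read from the drawn structures. Partner A carries a formally negative oxygen O2 on a formally positive nitrogen N7, which is doubly bonded to the methylene carbon C3 and also bears the methylene group that leads to the methyl ester. Partner B is an alkyne with a methyl group on C6 and a bromine on C5. In the product C3-C6 is a new bond and O2-C5 is a new bond, so a ring of five atoms closes, made of O2, N7, C3, C6 and C5. C3-N7 drops to a single bond. The triple bond of the alkyne is drawn as a double bond in the product. The reacting atoms form a ring of five atoms at the transition state too.

How long are the two new bonds there? The saddle point shows lengths of 2.26 Å for C3-C6 and 2.16 Å for O2-C5 at the transition state. For scale, the ring once closed has a C3-C6 distance of 1.51 Å at the product end of the path and an O2-C5 distance of 1.37 Å. Which of the two has come further? In bond order, the bond order of C3-C6 at the transition state, 0.30, and that of O2-C5, 0.27, are about the same. The verdict of the calculation is that C3-C6 and O2-C5 are about equally far along at the transition state. Where between reactant and product does this point lie? On average the two forming bonds stand at 28% of their change in bond order at the transition state, and this is an early transition state. As for the course of the whole path, along the path the bonds change in one stage.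

What does it cost to bend each molecule into this shape? A convention is needed for the energies: what follows is electronic energy at ωB97X-D/def2-TZVP on geometries from B3LYP-D3(BJ)/def2-SVP in the gas phase wherever nothing else is named, with each barrier counted from the complex of the two partners. For the two distortions, the electronic distortion energy of partner A at B3LYP-D3(BJ)/def2-SVP in the gas phase, 11.8 kcal/mol, and that of partner B, 11.5 kcal/mol, are about the same. Against this cost stands an electronic interaction energy of -17.0 kcal/mol between the two distorted partners at the transition state at B3LYP-D3(BJ)/def2-SVP in the gas phase.

How high is the climb, and where does the step end? Computed for the step is a barrier of 18.6 kcal/mol in electronic energy above the complex of the two partners at ωB97X-D/def2-TZVP//B3LYP-D3(BJ)/def2-SVP in the gas phase. The step ends with a reaction energy of -49.3 kcal/mol in electronic energy between the minima at the two ends of the path at ωB97X-D/def2-TZVP//B3LYP-D3(BJ)/def2-SVP in the gas phase.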